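Both partners carry their groups directly on the atoms that react, as the drawn reaction displays: `Cl[C:9](=[CH2:8])[CH:6]=[O:1].C1C[CH:7]=[CH:3]O1>>Cl[C:9]1=[CH:6][O:1][C@H:3]2OCC[C@H:7]2[CH2:8]1`. The step drawn here, read from left to right, is a hetero-Diels-Alder reaction of a heterodiene with an alkene. The heterodiene `Cl[C:9](=[CH2:8])[CH:6]=[O:1]` is a chain of four atoms: O1, C6, C9 and C8. O1 is the oxygen of an aldehyde group, and C6 is the aldehyde carbon, bearing one hydrogen. C9 carries the chlorine atom and is doubly bonded to C8, a methylene end with no other group on it. The alkene `C1C[CH:7]=[CH:3]O1` is a five-membered ring that holds one oxygen atom and two methylene groups, and its double bond joins C7 and C3. C3 is bonded to the ring oxygen, C7 to a ring methylene group, and each of these two carbons bears one hydrogen. Two bonds form. C8-C7 joins the methylene end of the heterodiene to the alkene carbon that bears the ring methylene group, and O1-C3 joins the aldehyde oxygen to the alkene carbon that bears the ring oxygen. C6-O1, C8-C9 and C7-C3 each drop to a single bond, and C9-C6 rises to a double bond. At the saddle point the reacting atoms form a ring of six atoms, and the transition state is exo. The product `Cl[C:9]1=[CH:6][O:1][C@H:3]2OCC[C@H:7]2[CH2:8]1` has a new six-membered ring containing O1, fused to the five-membered ring at C3 and C7. C3 now bears two oxygen atoms, O1 and the ring oxygen, C7 bears C8, and the chlorine atom stays on C9.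

Geometries from B3LYP-D3(BJ)/def2-SVP; on them electronic energies in the gas phase, barriers from the separated molecules. From M06-2X/def2-TZVP to ωB97M-V/def2-TZVP this step's barrier goes from 16.8 kcal/mol to 17.3 kcal/mol: by +0.5 kcal/mol. The class's own record, 153 steps computed alike: a median move of +0.4 kcal/mol, eight of ten from 0.0 kcal/mol to +0.8 kcal/mol: this step lies inside that span. A small median move, +0.4 kcal/mol: on a next step of this class computed alike allow for 0.4 kcal/mol around the barrier at M06-2X/def2-TZVP with the median added: so near the sum came to the barrier at ωB97M-V/def2-TZVP in eight of ten or more of these steps. For this step the sum is 17.2 kcal/mol and the barrier at ωB97M-V/def2-TZVP 17.3 kcal/mol: 0.1 kcal/mol apart, within the allowance.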